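Question: for the fragmentation `[H]/N=[C:9](/N)[NH:1][CH2:8][N:5](C)C>>[NH:1]=[CH2:8].[H]/N=[C:9](/N)[N:5](C)C`, say from the structures which bonds change, and then follow the computed path from the reactant end to the product end.

Start with what is drawn. In the reactant `[H]/N=[C:9](/N)[NH:1][CH2:8][N:5](C)C` the carbon C9 carries three nitrogens: an imine nitrogen joined by a double bond, a free amino group, and N1. N1 bears one hydrogen and is joined to the methylene carbon C8. On the other side of C8 sits N5, which bears two methyl groups. The chain C9, N1, C8, N5 is thus open in the reactant, and N5 has no bond to C9. In the products, N5 with its two methyl groups stands on C9 in `[H]/N=[C:9](/N)[N:5](C)C`, and N1 and C8 leave as `[NH:1]=[CH2:8]`. One bond forms, N5-C9. Two bonds break, N1-C9 and C8-N5. C8-N1 rises to a double bond. At the transition state the reacting atoms N5, C9, N1 and C8 form a ring of four atoms.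

What would one expect from these structures alone? The forecaster reasoned that a ring of four reacting atoms should be costly, and it expected a high barrier on that ground. The forecaster pictured N5 attacking C9 with its lone pair, and it thought that the bond from C9 to N1 would weaken as the new bond grew, since C9 could keep only three substituents. The forecaster argued that N1 could push N5 off C8 only once N1 had its lone pair free, so that N1-C9 should change before C8-N5. The forecaster concluded that the heavy-atom motion would mostly be over at the saddle point, so that the transition state should be late. It also expected two stages through a single saddle point: exchange at C9, then fragmentation at C8.

Now the path itself. Two conventions come before any value: by bond order is meant the Wiberg bond order in the IAO basis, and barriers are counted from the minimum at the reactant end of the path; unless something else is named they are given in electronic energy, in the gas phase, at B3LYP-D3(BJ)/def2-SVP.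

Look at the reactant end of the stretch, and there at the distance between N5 and C9 and at the two bonds that are to break: 1% into the stretch of the path in which the bonds change, the electronic energy at B3LYP-D3(BJ)/def2-SVP in the gas phase stands at 21.3 kcal/mol above the minimum at the reactant end of the path; N5-C9 is 2.26 Å long (bond order 0.05), N1-C9 is 1.47 Å long (0.98), C8-N5 is 1.44 Å long (1.01).

Next, how do the two bonds at C9 relate to each other on the way? In the calculation, along the path N1-C9 and N5-C9 change together. For the third bond the statement is this: along the path N5-C9 changes before C8-N5. Concerning N1-C9 against C8-N5, the blind forecast that N1-C9 would change before C8-N5 along the path has the numbers leaning for it: those given below for a point beyond the saddle put N1-C9 ahead, though the lead is not wide enough on every measure for a firm call.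

Where does the saddle point stand? By the computed profile, the transition state comes at 54% of the stretch of the path in which the bonds change. On its position, the blind forecast that the transition state would be late does not hold: judged by how far the bond changes have come, the transition state is central.

How high is it? The path's top corresponds to a barrier in electronic energy above the minimum at the reactant end of the path at B3LYP-D3(BJ)/def2-SVP in the gas phase that comes to 65.2 kcal/mol. A single-point refinement on the same geometry yields a barrier in electronic energy above the minimum at the reactant end of the path at ωB97M-V/def2-TZVP//B3LYP-D3(BJ)/def2-SVP in the gas phase that comes to 63.3 kcal/mol. The blind forecast of 36.0 kcal/mol for the barrier in electronic energy above the minimum at the reactant end of the path at B3LYP-D3(BJ)/def2-SVP in the gas phase was 29.2 kcal/mol too low.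

Beyond the saddle point, the thing to look at is the link between C8 and N5, beside the state of the two bonds at C9: 75% into the stretch of the path in which the bonds change, the electronic energy at B3LYP-D3(BJ)/def2-SVP in the gas phase stands at 54.0 kcal/mol above the minimum at the reactant end of the path; N5-C9 is 1.51 Å long (bond order 0.89), N1-C9 is 2.39 Å long (0.04), C8-N5 is 1.86 Å long (0.37).

As to the form of the path as a whole, the blind forecast that the path would run in two stages does not hold: the path has a single stage.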